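The bonds to make and break, read off `CC(=O)OCC(C)(C)[C:7]#[CH:5].C[S:3][OH:8]>>CC(=O)OCC(C)(C)[C:7](=[CH2:5])[S@@:3](C)=[O:8]`, are C5-H8 and C7-S3 on the making side and O8-H8 on the breaking side. As drawn, from left to right, this step is a syn addition of a sulfenic acid to an alkyne over five centres, giving the vinyl sulfoxide. On the left stands a terminal alkyne, with C5 carrying one hydrogen and C7 carrying a carbon that bears two methyl groups and a methylene group. That methylene group is tied through oxygen to an acetyl group, giving an acetate ester at the end of the chain. The partner is a small molecule: S3 holds a methyl group and O8, and O8 holds H8. On the right stands a single molecule. H8 has passed from O8 to C5, and C5 is now a methylene end with two hydrogens. C5-C7, the triple bond on the left, is a double bond here. C7 carries S3 and the carbon with the two methyl groups, and it has no hydrogen. S3 holds its methyl group, C7 and O8, and O8, left with no hydrogen, is drawn with a double bond to S3. S3 is drawn as a stereocentre with one defined configuration. The comparison is of electronic energies in the gas phase; the geometries come from B3LYP-D3(BJ)/def2-SVP and stay the same at both levels; reaction energies are differences between the separate, relaxed molecules of the two sides. This step's reaction energy reads -17.5 kcal/mol at B3LYP/def2-SVP and -27.5 kcal/mol at B3LYP-D3(BJ)/def2-SVP; the shift is -10.0 kcal/mol. In this class, with 289 steps counted, the same change of level shifts the reaction energy by -7.2 kcal/mol in the median, by -9.7 kcal/mol to -5.6 kcal/mol in eight of ten; this step, one of those counted, lies under that span. Given a further step of the class, its reaction energy at B3LYP/def2-SVP less 7.2 kcal/mol stands for the one at B3LYP-D3(BJ)/def2-SVP; the margin is 2.5 kcal/mol, as far as that span reaches from the median; what the margin covers is the shift's spread among the counted steps, not the error of either level. On this step: -17.5 kcal/mol less 7.2 kcal/mol gives -24.7 kcal/mol; the calculation at B3LYP-D3(BJ)/def2-SVP has -27.5 kcal/mol, a gap of 2.8 kcal/mol, outside the margin.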